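How far along the path from reactant to product does this step place its transition state? Take the step as drawn: `C[BH-:3](C)[N+:7](C1CCC1)=[CH2:8]>>C[B:3](C)[N:7](C1CCC1)[CH3:8]`. The step drawn here, read from left to right, is a hydride shift from boron to carbon in the Lewis adduct of a borane and an imine. The step starts from the Lewis adduct of the borane and the imine, and the B-N bond stays; the saddle point and the path are computed here for that adduct alone, in the gas phase.

Start with what you can read off the drawing. B3 carries two methyl groups and H3, and it bears the formal minus charge. N7 bears the formal plus charge, with a cyclobutyl group on it and a double bond to the methylene carbon C8. What has to happen? H3-C8 forms, B3-H3 breaks, and C8-N7 drops to a single bond. B3 and C8 are both joined to N7, so H3 crosses from one neighbour of N7 to the other.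

What does the saddle point look like? By bond order is meant the Wiberg bond order in the IAO basis, by charge the IAO charge, at B3LYP-D3(BJ)/def2-SVP. The saddle point has a single imaginary frequency of 350i cm-1. Its geometry shows lengths of 1.92 Å for H3-C8 and 1.27 Å for B3-H3 at the transition state. Set beside these B3-H3 measuring 1.23 Å at the reactant end of the path and H3-C8 measuring 1.09 Å at the product end of the path. How much of the change in bond order is that? H3-C8 has made 11% of its change in bond order at the transition state, and B3-H3 has made 19% of its change in bond order. The two forming and breaking bonds have made 15% of their change in bond order on average. Where does that leave the saddle point? The transition state is early, and along the path the bonds change in one stage.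

And the two bonds at N7? You find C8-N7 with a bond order of 1.53 at the transition state and B3-N7 with a bond order of 0.58. Which of the forming and breaking bonds carries the motion of the imaginary mode? Of the stretching of the two forming and breaking bonds in the imaginary mode, H3-C8 makes up 98%. What happens to the charge on H3 on its way? Compare H3 with a charge of -0.06 e at the reactant end of the path with H3 with a charge of -0.01 e at the transition state.

Now for the energy. The level is ωB97M-V/def2-TZVP//B3LYP-D3(BJ)/def2-SVP in the gas phase, the energies are given in electronic energy with zero-point energy and a barrier is counted from the reactant at its lowest located minimum, unless something else is named. How high is the climb? The calculation gives a 25.6 kcal/mol barrier at ωB97M-V/def2-TZVP//B3LYP-D3(BJ)/def2-SVP in the gas phase, in electronic energy with zero-point energy, above the reactant at its lowest located minimum. And where does the step end? The path closes with a reaction energy of -33.5 kcal/mol at ωB97M-V/def2-TZVP//B3LYP-D3(BJ)/def2-SVP in the gas phase, in electronic energy with zero-point energy, between the reactant and the product, each at its lowest located minimum.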